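Notes on this step, for when I come back to it.

Start with what is drawn. In `c1ccc([N+:5](=[CH2:3])[O-:7])cc1` a phenyl ring sits on N5, and N5 also carries O7 and the methylene end C3. N5 bears a formal positive charge, O7 a formal negative charge, and C3-N5 is drawn as a double bond. In `FC(F)(F)[CH:4]=[CH2:8]` the trifluoromethyl group sits on C4, which also carries one hydrogen, and C8 is the methylene end of the double bond. The drawn product is `FC(F)(F)[C@@H:4]1[O:7][N:5](c2ccccc2)[CH2:3][CH2:8]1`. Its ring has five atoms: O7, N5, C3, C8 and C4. The trifluoromethyl group stays on C4, so that carbon stands next to O7 in the ring. The phenyl ring stays on N5, and C3 and C8 are now two neighbouring methylene groups. The product carries no formal charges.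

As drawn, from left to right, this step is a 1,3-dipolar cycloaddition of a nitrone to an alkene.

Two bonds form: C3-C8 and O7-C4. C3-N5 drops to a single bond, and C8-C4 drops to a single bond. The transition state on this path is exo, with the trifluoromethyl group as the reference group, and the reacting atoms form a ring of five atoms there.

Now for the numbers. For everything from here on, unless something else is named, an energy here is an electronic energy at B3LYP-D3(BJ)/def2-SVP in the gas phase and a barrier is counted from the complex of the two partners. Also, bond orders are Wiberg bond orders in the IAO basis and charges are IAO charges.

Keep an eye on the two pairs of atoms that have to meet, C3 with C8 and O7 with C4: at 25% of the stretch of the path in which the bonds change, the electronic energy at B3LYP-D3(BJ)/def2-SVP in the gas phase is 4.8 kcal/mol above the complex of the two partners, with C3-C8 at 2.40 Å (bond order 0.19), O7-C4 at 2.34 Å (0.16).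

Where on this stretch does the transition state lie? The transition state lies at 41% of the stretch of the path in which the bonds change.

How high is it? The calculation finds a barrier that comes to 6.5 kcal/mol in electronic energy above the complex of the two partners at B3LYP-D3(BJ)/def2-SVP in the gas phase. Right beside it stands a barrier that comes to 9.9 kcal/mol in electronic energy above the complex of the two partners at ωB97M-V/def2-TZVP//B3LYP-D3(BJ)/def2-SVP in the gas phase.

How far have the two forming bonds come in bond order at this transition state? The two forming bonds have made 32% of their change in bond order at the transition state, on average: by that measure (under 40% early, over 60% late) it is early; where it lies on the way, in per cent of the stretch, is another measure. As for its overall form, the path runs in one stage.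

Back to C3-C8 and O7-C4, now on the other side of the transition state: at 100% of the stretch of the path in which the bonds change, the electronic energy at B3LYP-D3(BJ)/def2-SVP in the gas phase is 25.1 kcal/mol below the complex of the two partners, with C3-C8 at 1.56 Å (bond order 0.97), O7-C4 at 1.58 Å (0.87).

The path goes on beyond the point at 100% of that stretch: the energy there is still 7.4 kcal/mol above the minimum at the product end of the path. Over the whole step there is a reaction energy that comes to -32.5 kcal/mol in electronic energy between the minima at the two ends of the path at B3LYP-D3(BJ)/def2-SVP in the gas phase.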